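Look at what sits on and next to the reacting atoms in `C[Si](C)(C)Oc1cccc[n:9]1.[CH2:7]1[O:1][O:2]1>>C[Si](C)(C)Oc1cccc[n+:9]1[O-:1].[CH2:7]=[O:2]`. The step drawn here, read from left to right, is an oxidation of a pyridine at nitrogen to its N-oxide by a dioxirane. The pyridine ring is built from five carbons and the nitrogen N9. N9 has two ring carbons as neighbours and carries no hydrogen and no substituent of its own. One of those two neighbours bears an oxygen, and that oxygen bears a silicon with three methyl groups, a trimethylsilyl ether on the ring carbon beside the nitrogen. The other neighbour of N9 bears a plain hydrogen. The dioxirane is a three-membered ring of C7, O1 and O2. C7 is a methylene carbon with two hydrogens and nothing else beyond its two oxygens, and the two oxygens are bonded to each other as well as to C7. The pyridine takes up O1 at N9: N9-O1 forms. On the dioxirane side O1 gives up both of its old bonds: O1-O2 breaks and O1-C7 breaks. O2-C7 rises to a double bond, and C7 with O2 is now formaldehyde. N9 now bears a positive formal charge and O1 a negative one.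

Both barriers count from the separated molecules, at B3LYP-D3(BJ)/def2-SVP, with geometries and harmonic frequencies of that level, as ideal gases at 298.15 K and 1 atm each; in this class two molecules meet at the saddle point. Zero-point energy, thermal enthalpy and entropy all change on the way up; the first two changes, and minus the temperature times the third, make the electronic barrier a free energy of activation. +12.3 kcal/mol: that is the correction of this step, whose barrier is 5.2 kcal/mol in electronic energy and 17.5 kcal/mol in free energy. By itself the entropy term is +12.1 kcal/mol: two molecules that moved freely are one unit at the saddle point, and that motion is now vibration. 33 steps counted for the class: a median correction of +11.9 kcal/mol, four in five between +9.9 kcal/mol and +12.5 kcal/mol; this step's correction lies inside that range. On a further step of the class add 11.9 kcal/mol to the electronic barrier and keep a margin of 2.0 kcal/mol: that held in at least four of five counted steps. Here: 17.1 kcal/mol by the sum, 17.5 kcal/mol by the calculation: 0.4 kcal/mol apart, inside the margin. On the same geometries the more reliable ωB97M-V/def2-TZVP gives this step an electronic barrier of 19.6 kcal/mol.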